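Which groups sit on and next to the reacting atoms? The step as drawn is `C[S@@+:6]([CH2-:8])[CH2:5][CH2:3]c1ccco1>>C[S:6][CH3:8].c1coc([CH:3]=[CH2:5])c1`. S6 carries a formal positive charge and three carbons: a methyl group, the methylene C8 with a formal negative charge, and the methylene C5. C5 is bonded to C3, a methylene that bears H3 and a furan ring, attached through the ring carbon next to the oxygen.

As drawn, from left to right, this step is an alpha',beta elimination of a free sulfonium ylide over five centres, the ylide carbon taking the beta hydrogen, giving an alkene and a sulfide.

Which bonds change? H3 passes from C3 to C8: H3-C8 forms and H3-C3 breaks. C5-S6 breaks as well, and C3-C5 rises to a double bond.

What are the two products? S6 departs with its methyl group and with C8, which now bears the former H3 as a second methyl group; this neutral sulfide is dimethyl sulfide, with no formal charge on S6 or C8. The other product is vinylfuran, in which C3 bears the ring and C5 is the methylene end of the alkene.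

Barriers are heights above the reactant at its lowest located minimum; the geometries are those optimised in the gas phase, and a solvent model enters by single-point energies on them; the level is B3LYP-D3(BJ)/def2-SVP throughout, and the kind of energy is electronic. This step has a barrier of 6.2 kcal/mol in the gas phase and one of 7.7 kcal/mol in a conductor-like polarizable continuum model of acetonitrile; that makes a shift of +1.5 kcal/mol. Looking at all 62 counted steps of this class, the barrier shifts by a median of +1.2 kcal/mol, in eight of ten steps by +0.3 kcal/mol to +2.2 kcal/mol; this step is one of the counted; it lies within that span. As for a further step of this class, add 1.2 kcal/mol to the value in the gas phase, and the result estimates that step's barrier in the conductor-like model of acetonitrile; the margin on that is 1.0 kcal/mol, the span's greatest distance from the median; the margin takes up the spread of the shift: how near a continuum model comes to a real solvent is another matter; at 1.0 kcal/mol the margin is over half of the median's 1.2 kcal/mol: the rule says which way the barrier shifts rather than how far. On the present step 6.2 kcal/mol plus 1.2 kcal/mol comes out at 7.4 kcal/mol; the calculation in the conductor-like model of acetonitrile gives 7.7 kcal/mol, a distance of 0.3 kcal/mol, inside the margin; the barrier in the gas phase, left as it is, lies 1.5 kcal/mol from the value computed in the conductor-like model of acetonitrile.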